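The bonds that have to be made can be read from one drawn case, `COC(=O)[C:5](C)=[N+:3]=[N-:7].C[C:2]#[C:9]c1ccoc1>>COC(=O)[C@@:5]1(C)[N:3]=[N:7][C:9](c2ccoc2)=[C:2]1C`. Two bonds form there, C5-C2 and N7-C9, and they close a ring through C5, N3, N7, C9 and C2. As drawn, none of the bonds between these atoms breaks outright. C5-N3 drops to a single bond, and the triple bond C2-C9 drops to a double bond. C5, which carries a methyl group and the ester group, ends as a saturated ring carbon. At the transition state of all four members, the reacting atoms form a ring of five atoms.

All four members start from the same diazo ester, `COC(=O)[C:5](C)=[N+:3]=[N-:7]`. Its partner changes from member to member: `C[C:2]#[C:9]c1ccoc1`, `C[C:2]#[C:9]c1ncco1`, `C[C:2]#[C:9]CC(=O)OC` and `C[C:2]#[C:9]C1OCCO1`. Each partner has a methyl group on C2, and the varied group stands on C9, the atom that takes up the new bond to N7.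

The drawings sort the members in two ways. In the 3-furyl member and the oxazol-2-yl member, C9 is joined to a carbon of a five-membered ring with two double bonds drawn in it. In the (methoxycarbonyl)methyl member and the 1,3-dioxolan-2-yl member, C9 is joined to a saturated carbon: a methylene carbon carrying the ester group and a ring carbon carrying one hydrogen, respectively. Sorted by the neighbours of that attached carbon, the pairs change. It stands between a ring nitrogen and a ring oxygen in the oxazol-2-yl member, and between two ring oxygens in the 1,3-dioxolan-2-yl member. In the 3-furyl member and the (methoxycarbonyl)methyl member, it carries neither oxygen nor nitrogen.

Two questions are open: how high is each barrier, and which other quantity changes along with it from member to member? Here the level is ωB97M-V/def2-TZVP//B3LYP-D3(BJ)/def2-SVP in the gas phase, energies are told in electronic energy and a barrier is measured from the complex of the two partners, save where something else is named.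

Start with the two members whose varied group has double bonds in its ring: the barrier in electronic energy above the complex of the two partners at ωB97M-V/def2-TZVP//B3LYP-D3(BJ)/def2-SVP in the gas phase for the 3-furyl member, 26.6 kcal/mol, and that for the oxazol-2-yl member, 25.8 kcal/mol, are about the same. For the other pair, the barrier in electronic energy above the complex of the two partners at ωB97M-V/def2-TZVP//B3LYP-D3(BJ)/def2-SVP in the gas phase for the (methoxycarbonyl)methyl member, 27.3 kcal/mol, is higher than that for the 1,3-dioxolan-2-yl member, 25.4 kcal/mol. The four barriers span a range of 1.9 kcal/mol between the lowest and the highest value of the barrier in electronic energy above the complex of the two partners at ωB97M-V/def2-TZVP//B3LYP-D3(BJ)/def2-SVP in the gas phase in the series.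

The next quantity to place beside these barriers is the reaction energy. In rising order of the reaction energy in electronic energy between the minima at the two ends of the path at ωB97M-V/def2-TZVP//B3LYP-D3(BJ)/def2-SVP in the gas phase: the oxazol-2-yl member, -43.1 kcal/mol, and the 1,3-dioxolan-2-yl member, -42.8 kcal/mol, and the (methoxycarbonyl)methyl member, -42.7 kcal/mol, and the 3-furyl member, -42.3 kcal/mol, about the same.

Then the structure at the saddle point. For the measures used from here on, by bond order is meant the Wiberg bond order in the IAO basis, by charge the IAO charge, at B3LYP-D3(BJ)/def2-SVP. How far have the new bonds come? The transition state is early in all four members. Counted by bond order, C5-C2 stands at 28% of its change in bond order at the transition state of the oxazol-2-yl member, and N7-C9 stands at 25% of its change in bond order. Counted the same way, C5-C2 stands at 28% of its change in bond order at the transition state of the (methoxycarbonyl)methyl member, and N7-C9 stands at 29% of its change in bond order.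

Next comes a single length. N7-C9 is the new bond on the carbon that bears the varied group. In rising order of the length of N7-C9 at the transition state: the (methoxycarbonyl)methyl member, 2.17 Å, and the 1,3-dioxolan-2-yl member, 2.18 Å, about the same; the 3-furyl member, 2.23 Å, and the oxazol-2-yl member, 2.24 Å, about the same.

What remains is the charge on the two carbons of the triple bond, beginning with the atom across from the varied group. In rising order of the charge on C2 at the transition state: the 3-furyl member, -0.06 e, and the (methoxycarbonyl)methyl member, -0.05 e, and the 1,3-dioxolan-2-yl member, -0.05 e, about the same; the oxazol-2-yl member, -0.02 e. On the atom that bears the varied group, in rising order of the charge on C9 at the transition state: the 1,3-dioxolan-2-yl member, -0.12 e, and the oxazol-2-yl member, -0.12 e, about the same; the 3-furyl member, -0.08 e, and the (methoxycarbonyl)methyl member, -0.07 e, about the same.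

Does the charge on C9 at the transition state go along with the barrier here?

Among the four members, in every pair that differs in both, the lower barrier in electronic energy above the complex of the two partners at ωB97M-V/def2-TZVP//B3LYP-D3(BJ)/def2-SVP in the gas phase goes with the more negative charge on C9 at the transition state.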